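Which groups sit on the reacting atoms, and how are the two sides drawn? The step is `C[B:4](C)[O:7][C:3](c1ccncc1)=[CH2:2].[CH2:5]=[O:9]>>C[B:4](C)[O:9][CH2:5][CH2:2][C:3](c1ccncc1)=[O:7]`.

As drawn, from left to right, this step is an aldol addition of a boron enolate to an aldehyde over a ring of six in which boron passes from the enolate's oxygen to the aldehyde's.

What does the left side hold? It holds two molecules. In the enolate, B4 bears two methyl groups and is bound to O7, and O7 stands on C3. C3 also bears a pyridine ring, joined through the ring carbon opposite the ring nitrogen. Its double bond runs to C2, a methylene end. The partner is formaldehyde, with two hydrogens on C5 and a double bond from C5 to O9.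

What does the right side hold? It holds one molecule, a ketone with O7 as its carbonyl oxygen on C3. From C3 a chain runs to C2, on to C5, then to O9, and O9 is bound to B4, which bears the two methyl groups.

Which bonds are new, and which are gone? Two bonds form, C2-C5 and B4-O9, and one breaks, O7-B4. C3-O7 rises to a double bond. C2-C3 drops to a single bond, and O9-C5 drops to a single bond.

The two levels differ in how the energy is computed, not in the structures: the geometries are those of B3LYP-D3(BJ)/def2-SVP; by reaction energy is meant the difference between the separate, relaxed molecules of the two sides; all energies are electronic energies in the gas phase.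

At B3LYP-D3(BJ)/def2-SVP this step's reaction energy is -35.5 kcal/mol; at B3LYP-D3(BJ)/def2-TZVP it is -30.4 kcal/mol, a shift of +5.1 kcal/mol.

Among the 70 steps counted for this class, the shift has its median at +5.0 kcal/mol; +4.2 kcal/mol to +5.8 kcal/mol holds eight of ten; this step, one of those counted, lies inside that span.

For a further step of this class, the estimate of the reaction energy at B3LYP-D3(BJ)/def2-TZVP is the value at B3LYP-D3(BJ)/def2-SVP plus 5.0 kcal/mol; 0.8 kcal/mol is the margin, that span's farthest reach from its median; the margin tells how well the one level can stand in for the other in this class, not how accurate either is.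

On this step: -35.5 kcal/mol plus 5.0 kcal/mol gives -30.5 kcal/mol, where B3LYP-D3(BJ)/def2-TZVP gives -30.4 kcal/mol, a gap of 0.1 kcal/mol, inside the margin; the rule aside, 5.1 kcal/mol separates the value at B3LYP-D3(BJ)/def2-SVP from the value at B3LYP-D3(BJ)/def2-TZVP.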